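As drawn in `CC(C)(C)S[C:9]([O:5][CH2:7][CH:8]=[CH2:2])=[S:6]>>CC(C)(C)S[C:9](=[O:5])[S:6][CH2:2][CH:8]=[CH2:7]`, a tert-butyl group sits on the sulfur atom bound to C9, and this sulfur stands outside the reacting atoms. C9 also carries the doubly bonded sulfur S6 and the singly bonded oxygen O5. On O5 stands an allyl group, made up of the methylene carbon C7, the methine carbon C8 and the terminal methylene carbon C2, with a double bond between C8 and C2. These three carbons bear hydrogens alone. The reactant is a dithiocarbonate with the allyl group on oxygen and the tert-butyl group on sulfur. In the drawn step, S6, C9, O5, C7, C8 and C2 make up a ring of six atoms, in which S6-C2 forms and O5-C7 breaks. C9-O5 rises to a double bond and S6-C9 drops to a single bond. C9 is now a carbonyl carbon between two sulfur atoms. C7-C8 rises to a double bond and C8-C2 drops to a single bond. C2 now bears S6, and C7 is the new terminal methylene carbon. The product is the isomeric dithiocarbonate with the allyl group on sulfur.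

For this reaction's class there is a card (the numbers of one class's reactions, counted together), made from 33 reactions that we computed ourselves; as drawn, each is a [3,3] rearrangement of an O-allylic thiono compound to the S-allylic thiolo compound, drawn as one step; these reactions all start from an O-allyl xanthate whose allyl part bears no group; of each the card counts the path that passes through a boat-shaped saddle point. A barrier counts from the minimum at the reactant end of the path; all energies are electronic, at ωB97M-V/def2-TZVP//B3LYP-D3(BJ)/def2-SVP in the gas phase. Eight of ten barriers of the card lie between 27.8 kcal/mol and 31.2 kcal/mol; the median is 30.0 kcal/mol. The card checks itself: one member is left out and estimated by the median of the rest, and so each in turn; the mean miss is 1.2 kcal/mol, and for 85% of the members the estimate comes within two kcal/mol. Estimated from the other members alone, this reaction's barrier is 30.0 kcal/mol. 29.1 kcal/mol is the barrier from this reaction's own calculation. Against the card's middle eight tenths this barrier lies inside the span. The estimate is 0.9 kcal/mol too high; this miss is smaller than the card's mean error, 1.2 kcal/mol. At the saddle point, S6-C2 measures 2.58 Å to 2.69 Å in eight of ten of the card's reactions, 2.60 Å by the card's estimate and 2.63 Å in the calculation; O5-C7 measures 1.90 Å to 1.93 Å in eight of ten of the card's reactions, 1.91 Å by the card's estimate and 1.89 Å in the calculation.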